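`[cH:10]1[cH:6][n:5][n:3][cH:1][n:11]1.C[C:7](C)=[CH2:2]>>C[C:7]1(C)[C@H:6]2[CH:10]=[N:11][C@H:1]([N:3]=[N:5]2)[CH2:2]1`

`[cH:10]1[cH:6][n:5][n:3][cH:1][n:11]1.CO[C:7](C)=[CH2:2]>>CO[C@:7]1(C)[C@@H:6]2[CH:10]=[N:11][C@@H:1]([N:3]=[N:5]2)[CH2:2]1`

The pair shown is made of two reactions of a single class: each time, from left to right as drawn, a Diels-Alder reaction of an azine with an alkene or allene.

Both the methyl member and the methoxy member have the same ring molecule on the left-hand side: six ring atoms, in the order C1, N3, N5, C6, C10, N11. Beside it in each case stands an alkene with a C7-C2 double bond and a bare methylene end at C2. In the methyl member C7 carries two methyl groups; in the methoxy member it carries one methyl group and one methoxy group, attached through its oxygen. The right-hand side of each reaction is a single bicyclic molecule. C6 and C1 are its bridgeheads, linked by three two-atom bridges: N5 and N3, C10 and N11, C7 and C2. Two new bonds appear: C6-C7 forms and C1-C2 forms. C7-C2, C6-N5, N3-C1, C10-C6 and C1-N11 each drops to a single bond. N5-N3 rises to a double bond, and C10-N11 rises to a double bond. The one changed group is the methoxy group, standing where the methyl member has its second methyl group. It sits directly on C7, an atom whose bonds change: on the alkene carbon at the left, and on the ring carbon bonded to C6 and C2 at the right.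

Only the level changes; the reaction energies stay electronic and in the gas phase; the four numbers rest on the structures optimised at B3LYP-D3(BJ)/def2-SVP; for both members the reaction energy is taken between the separate, relaxed molecules of the two sides, right-hand side less left-hand side; reaction energies are ranked with their signs, the more negative being the lower, and not ranked at 1.0 kcal/mol or less apart.

The reaction energies at B3LYP-D3(BJ)/def2-SVP are -13.7 kcal/mol (the methyl member) and -8.7 kcal/mol (the methoxy member): the methyl member is lower in reaction energy by 5.0 kcal/mol.

At ωB97M-V/def2-TZVP the methyl member shows a reaction energy of -17.8 kcal/mol, the methoxy member one of -12.6 kcal/mol, so that the methyl member lies 5.2 kcal/mol lower.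

The difference, the methoxy member's reaction energy less the methyl member's, is itself a reaction energy: that of a formal exchange, the methoxy member's reaction run forwards and the methyl member's run backwards.

Between B3LYP-D3(BJ)/def2-SVP and ωB97M-V/def2-TZVP the shifts in reaction energy are -4.1 kcal/mol for the methyl member, -3.9 kcal/mol for the methoxy member; the difference was +5.0 kcal/mol and becomes +5.2 kcal/mol: a change of 0.2 kcal/mol.

Within the class (319 counted pairs from 277 reactions), a reaction energy shifts by 3.7 kcal/mol in the median, a difference by 0.6 kcal/mol (sizes only); eight in ten differences change by 1.2 kcal/mol at most; ranking is possible at B3LYP-D3(BJ)/def2-SVP for 233 pairs: at ωB97M-V/def2-TZVP the ranking comes out the same in 198, opposite in 1, too close to call in 34; this pair is one of the pairs counted for the class.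

Looking ahead to the next pair of this class, estimate the difference at ωB97M-V/def2-TZVP by the one at B3LYP-D3(BJ)/def2-SVP; eight times out of ten the two lie within 1.2 kcal/mol; the ranking is kept in 198 of 233 ranked pairs; for a single reaction energy the median shift is 3.7 kcal/mol: at least twice a difference's 0.6 kcal/mol; the 1.2 kcal/mol reflects how the differences scatter, not how accurate either level is.

Held against that rule, this pair's difference changes by 0.2 kcal/mol, within the rule's 1.2 kcal/mol; the ranking is the same both times: the methyl member lies lower at B3LYP-D3(BJ)/def2-SVP and at ωB97M-V/def2-TZVP.

How often such an estimate holds was counted on some computed cases of the class; for further cases it may hold less often.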